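When `C/[CH:1]=[CH:4]/[CH:9]=[O:2]` meets `C[C:6](C)=[CH:5]c1ccco1`, which carbon of the alkene ends up bonded to O2?

Let us read the structures slowly. In the aldehyde, C1 carries a methyl group and is double-bonded to C4, and C9 is double-bonded to O2. In the other molecule, C6 carries two methyl groups, C5 carries the furan ring, and these two carbons share a double bond. A ring can close across C1 and O2 in two ways. One connection forms C1-C5 and O2-C6, as in `C/[CH:1]=[CH:4]/[CH:9]=[O:2].C[C:6](C)=[CH:5]c1ccco1>>C[C@H:1]1[CH:4]=[CH:9][O:2][C:6](C)(C)[C@@H:5]1c1ccco1`. The other forms C1-C6 and O2-C5, as in `C/[CH:1]=[CH:4]/[CH:9]=[O:2].C[C:6](C)=[CH:5]c1ccco1>>C[C@@H:1]1[CH:4]=[CH:9][O:2][C@@H:5](c2ccco2)[C:6]1(C)C`. Each product ring has six atoms.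

On either connection, C4-C9 rises to a double bond. C1-C4 drops to a single bond, C9-O2 drops to a single bond, and C5-C6 drops to a single bond. Each connection also goes by two names, endo and exo, and so we have four paths on the board: exo substituted carbon at oxygen, `C[C@H]1C=COC(C)(C)[C@@H]1c1ccco1`; endo substituted carbon at beta-carbon, `C[C@@H]1C=CO[C@H](c2ccco2)C1(C)C`; endo substituted carbon at oxygen, `C[C@@H]1C=COC(C)(C)[C@@H]1c1ccco1`; and exo substituted carbon at beta-carbon, `C[C@@H]1C=CO[C@@H](c2ccco2)C1(C)C`.

Three questions are open. How far has each new bond come at its saddle point? How high is each barrier? And does the connection count for as much as the name endo or exo?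

To track the bonds we need a scale: bond orders are Wiberg bond orders in the IAO basis, at B3LYP-D3(BJ)/def2-SVP. We start with C6 going to O2. The optimised structure has C1-C5 at 2.11 Å and O2-C6 at 2.05 Å at the transition state of the exo substituted carbon at oxygen path. Here C1-C5 has made 46% of its change in bond order, and O2-C6 has made 37% of its change in bond order.

Now we turn to C6 going to C1. This structure has C1-C6 at 1.99 Å and O2-C5 at 2.19 Å at the transition state of the endo substituted carbon at beta-carbon path. Here C1-C6 has made 56% of its change in bond order, and O2-C5 has made 29% of its change in bond order.

Back on the board with C6 going to O2, we take the endo name. The calculation has C1-C5 at 2.11 Å and O2-C6 at 2.04 Å at the transition state of the endo substituted carbon at oxygen path. Here C1-C5 has made 45% of its change in bond order, and O2-C6 has made 37% of its change in bond order.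

That leaves C6 going to C1 under the exo name, with C1-C6 at 2.00 Å and O2-C5 at 2.20 Å at the transition state of the exo substituted carbon at beta-carbon path. Here C1-C6 has made 55% of its change in bond order, and O2-C5 has made 28% of its change in bond order.

Now the heights, and we need a convention for them: unless something else is named, an energy here is an electronic energy at ωB97M-V/def2-TZVP on geometries from B3LYP-D3(BJ)/def2-SVP in the gas phase and a barrier is counted from the separated molecules. In rising order of the barrier in electronic energy above the separated molecules at ωB97M-V/def2-TZVP//B3LYP-D3(BJ)/def2-SVP in the gas phase: the endo substituted carbon at oxygen path, 23.3 kcal/mol, and the exo substituted carbon at oxygen path, 23.9 kcal/mol, about the same; the exo substituted carbon at beta-carbon path, 29.5 kcal/mol, and the endo substituted carbon at beta-carbon path, 30.4 kcal/mol, about the same. For the two paths that put C6 on O2, the barrier in electronic energy above the separated molecules at ωB97M-V/def2-TZVP//B3LYP-D3(BJ)/def2-SVP in the gas phase of the exo substituted carbon at oxygen path and that of the endo substituted carbon at oxygen path lie 0.6 kcal/mol apart, which counts as about the same. The endo substituted carbon at oxygen path and the exo substituted carbon at oxygen path lie too close to name a winner. Across the two connections, the barrier in electronic energy above the separated molecules at ωB97M-V/def2-TZVP//B3LYP-D3(BJ)/def2-SVP in the gas phase of the endo substituted carbon at oxygen path lies 6.2 kcal/mol below that of the exo substituted carbon at beta-carbon path. Under the endo name, the barrier in electronic energy above the separated molecules at ωB97M-V/def2-TZVP//B3LYP-D3(BJ)/def2-SVP in the gas phase of the endo substituted carbon at beta-carbon path lies 7.1 kcal/mol above that of the endo substituted carbon at oxygen path. Over all four paths, the calculation has a range of 7.1 kcal/mol between the lowest and the highest value of the barrier in electronic energy above the separated molecules at ωB97M-V/def2-TZVP//B3LYP-D3(BJ)/def2-SVP in the gas phase in the series.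

What sets the saddle points apart? Which of the two new bonds has come further when C6 goes to C1? At the transition state of the exo substituted carbon at beta-carbon path, O2-C5 is less advanced than C1-C6, and at the transition state of the endo substituted carbon at beta-carbon path, O2-C5 is less advanced than C1-C6. And where does each saddle point stand along its path? On that, the transition state is central in all four paths.

Now the products. In rising order of the reaction energy in electronic energy between the separate, relaxed molecules of the two sides at ωB97M-V/def2-TZVP//B3LYP-D3(BJ)/def2-SVP in the gas phase: the exo substituted carbon at oxygen path, -29.8 kcal/mol; the endo substituted carbon at oxygen path, -28.5 kcal/mol; the endo substituted carbon at beta-carbon path, -24.2 kcal/mol, and the exo substituted carbon at beta-carbon path, -23.9 kcal/mol, about the same. Does the reaction energy go along with the barrier here? Among the four paths, in every pair that differs in both, the lower barrier in electronic energy above the separated molecules at ωB97M-V/def2-TZVP//B3LYP-D3(BJ)/def2-SVP in the gas phase goes with the lower reaction energy between the separate, relaxed molecules of the two sides.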